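Look at what sits around the reacting atoms in this step: `C/[C:8]([N:5]=[N+:2]=[N-:6])=[N:1]\c1ccc(-c2ccc(F)cc2)cc1>>C[c:8]1[n:5][n:2][n:6][n:1]1-c1ccc(-c2ccc(F)cc2)cc1`. What does C8 carry? It carries a methyl group, a double bond to N1, and a single bond to N5, the nitrogen through which an azide chain is attached. What does N1 carry? It carries a benzene ring, and that ring bears at its para position a second benzene ring with a fluorine atom para to the link. Now follow the azide chain. N5 is tied to C8 and to N2, N2 is the central nitrogen with the formal plus charge, and N6 is the terminal nitrogen with the formal minus charge. The double bond between C8 and N1 is drawn with the aryl group on the same side as the methyl group, and the azide chain stands across from the aryl group.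

Now read the other side. What is the product? It is a tetrazole, a ring of five atoms, four nitrogens and one carbon, with the methyl group on its carbon and the aryl group on one of its nitrogens. Trace the ring around: C8 is bonded to N5, N5 to N2, N2 to N6, N6 to N1, and N1 back to C8. Which of these links is new? N1-N6 forms, and it joins the terminal nitrogen of the chain to the nitrogen that bears the aryl group. No atom leaves, so the chain simply closes on itself. Where does the double bond of the reactant end up? C8-N5 gains double-bond character, and N1-C8 drops to a single bond.

So how high is the pass between these two structures?

Each number in a solvent rests on single points at the gas-phase geometries, in electronic energy at B3LYP-D3(BJ)/def2-SVP, and is set against the gas phase; the barrier is counted from the minimum at the reactant end of the path; up to 0.5 kcal/mol counts as about the same. The calculation finds a barrier of 14.1 kcal/mol in the gas phase. The conductor-like model lowers the barrier by 0.6 kcal/mol in acetonitrile and lowers it by 0.3 kcal/mol in toluene: the second counts as about the same as in the gas phase. SMD lowers the barrier by 1.3 kcal/mol in acetonitrile and lowers it by 0.9 kcal/mol in toluene. For acetonitrile SMD leaves the barrier 0.7 kcal/mol below the conductor-like model's, the larger of the two gaps between the models. Charges are IAO charges. The labelled atoms are the azide nitrogens N5, N2 and N6, the nitrogen N1 that bears the aryl group, and the carbon C8; at them N1-N6 forms, C8-N5 gains double-bond character and N1-C8 drops to a single bond. Signs aside, the labelled atoms bear 0.26 e less charge at the transition state than at the reactant end of the path. Of every 100 steps computed alike whose labelled atoms bear over 0.10 e less charge, signs aside, at the transition state, acetonitrile in the conductor-like model lowers the barrier in 31, leaves it about the same in 36 and raises it in 33: this step is one of the 31 with the lower barrier; in SMD acetonitrile lowers this step's barrier.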